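What could the forecaster see, and what was hidden from it? It saw the reactant `C/[C:3](O)=[C:6](/C)[N:4]=[C:9]=N` and the product `[H]/N=C1/N=C(C)C1(C)O`, the list of bonds that change, and the level and medium at which the answer would be given. It saw no energy, no distance and no bond order.

What do the drawings alone say? C3 carries a hydroxyl group and a methyl group and is joined to C6 by a double bond. C6 carries a methyl group and N4, and N4 is joined to C9, which holds a terminal nitrogen with a hydrogen on its other side. C3-C9 forms, so a ring of four atoms closes: C3, C6, N4 and C9. In the drawn product C3-C6 drops to a single bond, C6-N4 rises to a double bond, and N4-C9 drops to a single bond.

How did the forecast run from there? The forecaster reasoned, mistakenly, that the hydroxyl group would push electron density toward C3 and make it the attacking end, whereas an enol's hydroxyl group enriches the far carbon, here C6. It thought that C9 should take up this attack, since both neighbouring nitrogens could accept the developing charge. Against the closure the forecaster held that the small ring would cost energy, that the conjugation of the enol would be given up, and that the cumulene would have to bend. It expected the supposed polarisation of the two ends to keep the barrier under that of an unpolarised closure. The forecaster argued that a costly product should place the transition state close to the product, with the new bond expected to be already fairly short.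

What has to be known about the saddle point itself? The reacting atoms form a ring of four atoms there, and the calculation gives a single imaginary frequency of 521i cm-1. How far apart are the two carbons? The calculation puts a C3-C9 distance of 2.06 Å at the transition state, against a C3-C9 distance of 1.56 Å at the product end of the path.

How much bond is that? A convention is needed: charges are IAO charges and bond orders are Wiberg bond orders in the IAO basis, at B3LYP-D3(BJ)/def2-SVP. With it the calculation gives a C3-C9 bond order of 0.42 at the transition state, and C3-C9 stands at 43% of its change in bond order. Around the ring it finds a C3-C6 bond order of 1.23, a C6-N4 bond order of 1.41 and an N4-C9 bond order of 1.37. Do these changes come in separate episodes? By the calculation, along the path the bonds change in one stage.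

Where does the charge sit on the two ends? The calculation has C3 with a charge of 0.18 e at the reactant end of the path and C9 with a charge of 0.31 e. At the saddle point it has C3 with a charge of 0.12 e at the transition state and C9 with a charge of 0.25 e.

How high is the climb, and counted from where? The convention: unless something else is named, an energy here is an electronic energy at ωB97M-V/def2-TZVP on geometries from B3LYP-D3(BJ)/def2-SVP in the gas phase, and a barrier is counted from the minimum at the reactant end of the path. The calculation then gives a 35.4 kcal/mol barrier in electronic energy above the minimum at the reactant end of the path at ωB97M-V/def2-TZVP//B3LYP-D3(BJ)/def2-SVP in the gas phase. Does the choice of functional matter for this figure? According to the calculation, on this one geometry the barrier in electronic energy above the minimum at the reactant end of the path in the gas phase comes to 39.5 kcal/mol at B3LYP-D3(BJ)/def2-SVP, 39.0 kcal/mol at M06-2X/def2-TZVP and 35.4 kcal/mol at ωB97M-V/def2-TZVP. For the whole step the calculation gives a reaction energy of 6.4 kcal/mol in electronic energy between the minima at the two ends of the path at ωB97M-V/def2-TZVP//B3LYP-D3(BJ)/def2-SVP in the gas phase.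

Now the guesses, one at a time. On the distance: the blind forecast of 2.05 Å for C3-C9 at the transition state came out 0.01 Å too short, which counts as a hit. On the place of the saddle point along the path: the blind forecast that the transition state would be late does not hold: this is a central transition state. On the height: the blind forecast of 28.0 kcal/mol for the barrier in electronic energy above the minimum at the reactant end of the path at ωB97M-V/def2-TZVP//B3LYP-D3(BJ)/def2-SVP in the gas phase came out 7.4 kcal/mol too low.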